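Two bonds are your business here: in `F[Si:9](F)(F)[CH2:8]/[CH:1]=[CH:6]/c1cccnc1>>F[Si:9](F)(F)[C@@H:6](c1cccnc1)[CH:1]=[CH2:8]`, Si9-C6 forms and Si9-C8 breaks. Silicon, with its three fluorines, moves from C8 to C6 across C1. What happens to the carbon chain? C8-C1 rises to a double bond and C1-C6 drops to a single bond.

Now look at the partner reaction, `FC(F)(F)/[CH:6]=[CH:1]/[CH2:8][Si:9](F)(F)F>>FC(F)(F)[C@@H:6]([CH:1]=[CH2:8])[Si:9](F)(F)F`. What has been changed? Only the group on C6: the 3-pyridyl ring gives way to a trifluoromethyl group. And where does that group sit? Directly on C6, the very atom that takes up the new bond to silicon. The change stands on a reacting atom, then, and two questions are open for you. What does it do to the barrier? And what does each transition state look like, bond by bond?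

Let us begin with the energy. The setting, unless another is named: electronic energy, ωB97M-V/def2-TZVP//B3LYP-D3(BJ)/def2-SVP, the gas phase; a barrier is measured from the reactant at its lowest located minimum. For this pair, going from the 3-pyridyl member to the trifluoromethyl member lowers the barrier in electronic energy above the reactant at its lowest located minimum at ωB97M-V/def2-TZVP//B3LYP-D3(BJ)/def2-SVP in the gas phase by 1.5 kcal/mol, from 48.0 kcal/mol to 46.5 kcal/mol.

Now to the transition states. Bond orders are Wiberg bond orders in the IAO basis, at B3LYP-D3(BJ)/def2-SVP. Where along the path do they stand? The transition state is central in both members.

Start with Si9-C6, the bond on the carbon that carries the changed group. How do the two members compare there? The two members are about the same in the Si9-C6 distance, the share of its change in bond order that Si9-C6 has made and the share of its change in bond order that Si9-C8 has made, all at the transition state.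

Now turn to Si9-C8, the breaking bond, at the far end of the three-carbon chain from the changed group. What does the calculation show for its length? Si9-C8 at the transition state of the trifluoromethyl member, 2.19 Å, is shorter than that bond at the transition state of the 3-pyridyl member, 2.23 Å.

How do the two silicon-carbon distances stand inside each member? Take the 3-pyridyl member: Si9-C8 at the transition state of the 3-pyridyl member, 2.23 Å, is longer than Si9-C6, 2.18 Å. In terms of progress, at the transition state of the 3-pyridyl member, Si9-C6 is less advanced than Si9-C8. Now take the trifluoromethyl member: Si9-C6 at the transition state of the trifluoromethyl member, 2.17 Å, and Si9-C8, 2.19 Å, are about the same. For its progress, at the transition state of the trifluoromethyl member, Si9-C8 is further along than Si9-C6.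

You have followed both bonds through the saddle point, so where does the step end? For the two products, the reaction energy in electronic energy between the reactant and the product, each at its lowest located minimum at ωB97M-V/def2-TZVP//B3LYP-D3(BJ)/def2-SVP in the gas phase for the trifluoromethyl member, 3.2 kcal/mol, is lower than that for the 3-pyridyl member, 5.5 kcal/mol.

Finally, set this beside the barriers you started with: the barrier in electronic energy above the reactant at its lowest located minimum at B3LYP-D3(BJ)/def2-SVP in the gas phase for the 3-pyridyl member, 47.6 kcal/mol, is higher than that for the trifluoromethyl member, 46.5 kcal/mol.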